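Take the bonds that have to be made and broken in `CS[C:3](=[S:9])[O:6][c:4]1ccccc1COC(C)=O>>CS[C:3]([S:9][c:4]1ccccc1COC(C)=O)=[O:6]`: C4-S9 forms and C4-O6 breaks. C4 is a carbon of the benzene ring. O6 joins it to C3, and S9 is the sulfur drawn double to C3. As drawn, O6-C3 rises to a double bond and C3-S9 drops to a single bond, while the methylthio group stays on C3. The ring travels from O6 to S9, and the atoms around C3 stay where they are. Every member of the series makes this same change, under the same labels.

What differs from member to member? One group, and it stands on the ring carbon next to C4. The five starting molecules are `CSC(=S)Oc1ccccc1COC(C)=O`, `CSC(=S)Oc1ccccc1C(C)=O`, `CSC(=S)Oc1ccccc1[N+](=O)[O-]`, `COc1ccccc1OC(=S)SC` and `CSC(=S)Oc1ccccc1C(=O)C(F)(F)F`, and they take their names from that group: acetoxymethyl, acetyl, nitro, methoxy and trifluoroacetyl. The drawn structures sort them by the atom that ties the group to the ring. The acetyl and trifluoroacetyl groups are tied through a carbonyl carbon, and the second has three fluorines where the first has three hydrogens. The acetoxymethyl group is tied through a methylene carbon, whose next neighbour is the ester oxygen. The nitro group is tied through a nitrogen with a formal positive charge, and the methoxy group through an oxygen.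

How high is the climb for each of them? Unless something else is named, barriers are counted from the reactant at its lowest located minimum and given in electronic energy, in the gas phase, at ωB97M-V/def2-TZVP//B3LYP-D3(BJ)/def2-SVP. For the five members, in rising order of the barrier in electronic energy above the reactant at its lowest located minimum at ωB97M-V/def2-TZVP//B3LYP-D3(BJ)/def2-SVP in the gas phase: the nitro member, 36.2 kcal/mol, and the trifluoroacetyl member, 36.4 kcal/mol, about the same; the acetyl member, 39.4 kcal/mol; the methoxy member, 43.1 kcal/mol, and the acetoxymethyl member, 43.2 kcal/mol, about the same. The series spans a range of 7.0 kcal/mol between the lowest and the highest value of the barrier in electronic energy above the reactant at its lowest located minimum at ωB97M-V/def2-TZVP//B3LYP-D3(BJ)/def2-SVP in the gas phase in the series.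

Where do the products lie? In rising order of the reaction energy in electronic energy between the reactant and the product, each at its lowest located minimum at ωB97M-V/def2-TZVP//B3LYP-D3(BJ)/def2-SVP in the gas phase: the methoxy member, -15.3 kcal/mol; the nitro member, -14.1 kcal/mol, and the trifluoroacetyl member, -14.0 kcal/mol, and the acetoxymethyl member, -13.7 kcal/mol, about the same; the acetyl member, -11.9 kcal/mol.

Does the reaction energy go along with the barrier here?

Among the five members, in four of the six pairs that differ in both, the lower barrier in electronic energy above the reactant at its lowest located minimum at ωB97M-V/def2-TZVP//B3LYP-D3(BJ)/def2-SVP in the gas phase goes with the higher reaction energy between the reactant and the product, each at its lowest located minimum, in the other two with the lower: the two do not go one way together; in two further pairs the barrier differs though the reaction energy does not.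

The next question concerns the saddle point itself. How long are the two reacting bonds there? For the bond that forms, in rising order of the length of C4-S9 at the transition state: the nitro member, 2.17 Å, and the trifluoroacetyl member, 2.18 Å, about the same; the acetyl member, 2.24 Å; the acetoxymethyl member, 2.31 Å, and the methoxy member, 2.31 Å, about the same.

Does the C4-S9 distance go along with the barrier here?

Among the five members, in every pair that differs in both, the lower barrier in electronic energy above the reactant at its lowest located minimum at ωB97M-V/def2-TZVP//B3LYP-D3(BJ)/def2-SVP in the gas phase goes with the shorter C4-S9 distance at the transition state.

The bond that breaks comes next. For this one, in rising order of the length of C4-O6 at the transition state: the nitro member, 1.76 Å, and the trifluoroacetyl member, 1.78 Å, about the same; the acetyl member, 1.82 Å; the acetoxymethyl member, 1.87 Å, and the methoxy member, 1.87 Å, about the same.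

Charges are IAO charges and bond orders are Wiberg bond orders in the IAO basis, at B3LYP-D3(BJ)/def2-SVP. With that in hand, how far along the path does the saddle point stand? In the calculation, the transition state is central in all five members. A closer view comes from one member: the two forming and breaking bonds have made 53% of their change in bond order on average at the transition state of the acetoxymethyl member, and at the transition state of the acetoxymethyl member, C4-O6 and C4-S9 are about equally far along.

How evenly do the bonds change? The saddle points of two members carry a synchronicity of 0.90 at the transition state of the nitro member and a synchronicity of 0.96 at the transition state of the acetoxymethyl member.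

The final quantity is the charge on S9, the atom that takes up the ring. In rising order of the charge on S9 at the transition state: the acetoxymethyl member, -0.05 e, and the methoxy member, -0.03 e, about the same; the acetyl member, 0.01 e; the trifluoroacetyl member, 0.05 e, and the nitro member, 0.06 e, about the same.

Does the charge on S9 go along with the barrier here?

Among the five members, in every pair that differs in both, the lower barrier in electronic energy above the reactant at its lowest located minimum at ωB97M-V/def2-TZVP//B3LYP-D3(BJ)/def2-SVP in the gas phase goes with the more positive charge on S9 at the transition state.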